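The 4-pyridyl member: `c1cc(/[N:4]=[CH:3]/[C:1]2=[C:8]([CH3:9])CCC2)ccn1>>c1cc([NH:4]/[CH:3]=[C:1]2/CCC[C:8]2=[CH2:9])ccn1`

The 2-fluorophenyl member: `Fc1ccccc1/[N:4]=[CH:3]/[C:1]1=[C:8]([CH3:9])CCC1>>Fc1ccccc1[NH:4]/[CH:3]=[C:1]1/CCC[C:8]1=[CH2:9]`

The pair shown is made of two reactions of a single class: each time, from left to right as drawn, a [1,5] sigmatropic shift of hydrogen from a methyl group, cis to the imine carbon and facing the lone pair of nitrogen, to the nitrogen of a 1-azadiene, giving a dienamine.

The single change between the two structures is the group on N4: a 4-pyridyl ring in the 4-pyridyl member, a 2-fluorophenyl ring in the 2-fluorophenyl member. Each left-hand side is an imine attached to a five-membered carbocycle. In it, N4 is double-bonded to C3, C3 is single-bonded to the ring carbon C1, and C1 is double-bonded to the ring carbon C8. C8 bears the methyl carbon C9, and H9 is one of the hydrogens of that methyl group. Each right-hand side is a dienamine on the same carbocycle, with the former H9 on N4 and with C9 as a terminal methylene carbon. The same changes apply to both members. The bond H9-N4 forms and the bond H9-C9 breaks. C3-N4 and C8-C1 each drop to a single bond, while C1-C3 and C9-C8 each rise to a double bond. On each side, the changed group is bound directly to N4, an atom whose bonds change: N4 is the imine nitrogen on the left-hand side and the nitrogen bearing the former H9 on the right-hand side. In the 4-pyridyl member, the ring nitrogen stands four bonds from N4. In the 2-fluorophenyl member, the fluorine sits on the ring carbon next to the one bound to N4, three bonds from N4.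

One definition serves both members: right-hand side less left-hand side, taken between the reactant and the product, each at its lowest located minimum; only the medium changes; the reaction energies stay electronic and at B3LYP-D3(BJ)/def2-SVP; which member has the lower, that is the more negative, reaction energy is said only for differences above 1.0 kcal/mol; in the solvent model no structure is relaxed again: reactants and products stand as optimised in the gas phase.

In the gas phase, 1.4 kcal/mol is computed as the reaction energy of the 4-pyridyl member, 3.7 kcal/mol as that of the 2-fluorophenyl member: the 4-pyridyl member is lower in reaction energy by 2.3 kcal/mol.

In a conductor-like polarizable continuum model of toluene the reaction energy of the 4-pyridyl member is 0.6 kcal/mol and that of the 2-fluorophenyl member 3.8 kcal/mol: a difference of 3.2 kcal/mol, and the 4-pyridyl member lies lower.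

The difference, the 2-fluorophenyl member's reaction energy less the 4-pyridyl member's, is what a formal exchange would cost or give: the 2-fluorophenyl member's reaction forwards together with the 4-pyridyl member's backwards.

The 4-pyridyl member's reaction energy shifts by -0.8 kcal/mol between the gas phase and the conductor-like model of toluene; the 2-fluorophenyl member's shifts by +0.1 kcal/mol; the difference reads +2.3 kcal/mol in the gas phase and +3.2 kcal/mol in the conductor-like model of toluene and so changes by 0.9 kcal/mol.

For 146 counted pairs from 120 reactions of the class, this change of medium shifts a reaction energy by 0.4 kcal/mol and the difference within a pair by 0.5 kcal/mol, median sizes; in eight pairs out of ten the difference changes by at most 0.9 kcal/mol; of 95 pairs with a lower member in the gas phase, that member is still the lower in the conductor-like model of toluene in 87, the other one in none, and the call is too close in 8; this pair was itself counted for the class.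

For one more pair from the class, the difference in the gas phase is kept as the estimate in the conductor-like model of toluene, with 0.9 kcal/mol either way covering eight cases out of ten; the ranking is kept in 87 of 95 ranked pairs; single reaction energies are shifted no more than differences in this class: 0.4 kcal/mol against 0.5 kcal/mol in the median; whether the continuum model is right in itself, these counts do not say.

Carried over unchanged, this pair's difference would be off by 0.9 kcal/mol, within the 0.9 kcal/mol allowed; in the gas phase as in the conductor-like model of toluene, the lower reaction energy belongs to the 4-pyridyl member.

How often such an estimate holds was counted on some computed cases of the class; for further cases it may hold less often.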